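I begin with what is drawn. One molecule is `C[CH:1]=[N+:7]=[N-:2]`. C1 carries a methyl group and a hydrogen. N7 stands in the middle of the chain, and N2 is its bare end. The other molecule is `c1cc(C[C:8]#[CH:9])co1`. C8 and C9 are the two alkyne carbons. C8 carries a methylene group, and that methylene group leads on to a furan ring. C9 carries only a hydrogen. The two ends of each molecule differ, so two orientations are open.

I write one of them out: `C[CH:1]=[N+:7]=[N-:2].c1cc(C[C:8]#[CH:9])co1>>C[C@@H:1]1[N:7]=[N:2][CH:9]=[C:8]1Cc1ccoc1`. Here C1-C8 forms and N2-C9 forms. The carbon with the methyl group meets the alkyne carbon with the furan arm. This path goes by the name substituted carbon at carbon. Now the other one: `C[CH:1]=[N+:7]=[N-:2].c1cc(C[C:8]#[CH:9])co1>>C[C@@H:1]1[N:7]=[N:2][C:8](Cc2ccoc2)=[CH:9]1`. Here C1-C9 forms and N2-C8 forms. The carbon with the methyl group meets the alkyne carbon with the hydrogen, and N2 takes the carbon with the furan arm. This path goes by the name substituted carbon at nitrogen. Each product has a ring of five atoms: C1, N7, N2 and the two alkyne carbons. In both, C1-N7 drops to a single bond, and C8-C9 drops from a triple to a double bond. That fixes the fork, and I move on.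

What would one expect from the structures alone? The forecaster reasoned that both molecules were electron-rich. The forecaster thought that the filled orbital of the diazo compound would meet the empty orbital of the alkyne. It reasoned that the largest filled-orbital amplitude would sit on C1. The forecaster argued that the alkyl arm on C8 would push the largest empty-orbital amplitude onto C9. The forecaster reasoned that large should pair with large and that C1 should bond to C9. N2 would then take C8. The forecaster argued that the other path would bring two substituted carbons into contact. The forecaster expected that the substituted carbon at nitrogen path would have the lower barrier.

The level is ωB97M-V/def2-TZVP//B3LYP-D3(BJ)/def2-SVP in the gas phase, the energies are given in electronic energy and a barrier is counted from the separated molecules, unless something else is named. On the two barriers, the blind forecast that the substituted carbon at nitrogen path would have the lower barrier does not hold: the barrier in electronic energy above the separated molecules at ωB97M-V/def2-TZVP//B3LYP-D3(BJ)/def2-SVP in the gas phase on the substituted carbon at nitrogen path, 14.1 kcal/mol, and that on the substituted carbon at carbon path, 13.7 kcal/mol, are about the same.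

I go to the saddle points now. I take the substituted carbon at carbon path and look at its two forming bonds, where the calculation has C1-C8 at 2.27 Å and N2-C9 at 2.32 Å at the transition state of the substituted carbon at carbon path. Next I take the substituted carbon at nitrogen path, where the optimised structure has C1-C9 at 2.25 Å and N2-C8 at 2.38 Å at the transition state of the substituted carbon at nitrogen path. I have both geometries, and I return to the gap between the barriers. The barrier in electronic energy above the separated molecules at ωB97M-V/def2-TZVP//B3LYP-D3(BJ)/def2-SVP in the gas phase of the substituted carbon at carbon path and that of the substituted carbon at nitrogen path lie 0.4 kcal/mol apart, which counts as about the same. The substituted carbon at carbon path and the substituted carbon at nitrogen path lie too close to name a winner.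

What sets the two saddle points apart? How far have the forming bonds come? Bond orders are Wiberg bond orders in the IAO basis, at B3LYP-D3(BJ)/def2-SVP. Measured that way, the mean share of their change in bond order that the two forming bonds have made at the transition state of the substituted carbon at nitrogen path, 25%, and that at the transition state of the substituted carbon at carbon path, 26%, are about the same. The transition state is early in both paths. How evenly do the two forming bonds move on each path? The synchronicity at the transition state of the substituted carbon at carbon path, 0.89, is larger than that at the transition state of the substituted carbon at nitrogen path, 0.83.

I move to the products. The ring `C[C@@H]1N=NC=C1Cc1ccoc1` comes with a reaction energy on the substituted carbon at carbon path of -59.9 kcal/mol in electronic energy between the separate, relaxed molecules of the two sides at ωB97M-V/def2-TZVP//B3LYP-D3(BJ)/def2-SVP in the gas phase. The ring `C[C@H]1C=C(Cc2ccoc2)N=N1` comes with a reaction energy on the substituted carbon at nitrogen path of -60.9 kcal/mol in electronic energy between the separate, relaxed molecules of the two sides at ωB97M-V/def2-TZVP//B3LYP-D3(BJ)/def2-SVP in the gas phase.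

One last comparison remains. The barrier in electronic energy above the separated molecules at B3LYP-D3(BJ)/def2-SVP in the gas phase on the substituted carbon at nitrogen path, 10.9 kcal/mol, and that on the substituted carbon at carbon path, 10.3 kcal/mol, are about the same.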